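The question is which bonds change in `CC/[N:3]=[N+:7](\C)[N-:9]C(C)=O.C[CH:4]=[CH2:8]>>CC[N:3]1[N:7](C)[N:9](C(C)=O)[CH2:8][C@H:4]1C`, and what barrier the calculation gives for this step.

On the chain of three nitrogens an ethyl group sits on N3, a methyl group on N7 and an acetyl group on N9; on the alkene a methyl group sits on C4, and C8 is a methylene end. As drawn, from left to right, this step is a 1,3-dipolar cycloaddition of an azimine to an alkene.

The azimine is drawn with a double bond between N3 and N7, a formal positive charge on N7 and a formal negative charge on N9. The alkene brings its double bond between C4 and C8. Two bonds form, N3-C4 and N9-C8. N3-N7 drops to a single bond, and C4-C8 drops to a single bond. The product `CC[N:3]1[C@H:4](C)[CH2:8][N:9](C(C)=O)[N:7]1C` is a neutral five-membered ring of N3, N7, N9, C8 and C4, with both formal charges gone. C4 is drawn as a stereocentre, bearing a hydrogen in the product. At the saddle point the reacting atoms form a ring of five atoms, and the transition state is exo.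

A solvent model enters by single points alone, on the geometries optimised in the gas phase; barriers are heights above the separated molecules; the level is B3LYP-D3(BJ)/def2-SVP throughout, and the kind of energy is electronic. In the gas phase this step's barrier is 3.4 kcal/mol; in a conductor-like polarizable continuum model of acetonitrile it is 6.4 kcal/mol, a shift of +3.0 kcal/mol with the change of medium. Taking the 203 counted steps of the class together, the median of the shifts is +4.1 kcal/mol, and +1.7 kcal/mol to +6.3 kcal/mol is the span of eight in ten; this step belongs to those counted and lies within that span. As for a further step of this class, its barrier in the gas phase plus 4.1 kcal/mol stands for the one in the conductor-like model of acetonitrile, plus or minus 2.4 kcal/mol, the farthest that the span runs from its median; what the margin covers is the shift's spread among the counted steps, not a model's error; with 2.4 kcal/mol of margin on 4.1 kcal/mol, eight cases of ten share the sign of the shift, while its size runs from +1.7 kcal/mol to +6.3 kcal/mol. With this step's own numbers the rule reads 3.4 kcal/mol plus 4.1 kcal/mol, or 7.5 kcal/mol, and the calculation in the conductor-like model of acetonitrile has 6.4 kcal/mol, and that leaves 1.1 kcal/mol, inside the margin; with nothing added the gap would be 3.0 kcal/mol.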